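The ring to watch has six atoms at the saddle point of this step, `N#C[C:7]#[C:6][CH2:8][B:2]1OCCO1.C[CH:3]=[O:9]>>C[C@H:3]([C:7](C#N)=[C:6]=[CH2:8])[O:9][B:2]1OCCO1`. Going round it, those atoms are C7, C3, O9, B2, C8 and C6. As drawn, from left to right, this step is a propargylboration of an aldehyde, in which the far end of the triple bond takes the carbonyl carbon over a ring of six.

Start with the drawing. On the left, B2 sits in a ring of five atoms with two oxygens and is joined to the methylene carbon C8. C8 is joined to C6, C6 is triple-bonded to C7, and C7 carries the cyano group. In the aldehyde, C3 and O9 make up the carbonyl group, and C3 also carries a methyl group. Two bonds form: C7-C3 and B2-O9. One bond breaks: C8-B2. O9-C3 drops to a single bond, and C6-C8 rises to a double bond. C7-C6 is drawn triple on the left and double on the right. On the right, B2 sits on O9, its ring of five atoms is still there, and C3 holds a hydrogen, the methyl group, O9 and C7.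

The saddle point and the minima on both sides were optimised at B3LYP-D3(BJ)/def2-SVP in gas phase, and each of the other levels is a single point on those structures. Three questions stand open for anyone planning this step. How high is the barrier to reach that ring of six? How much energy lies between the two sides? How far do those numbers differ from level to level?

Unless something else is named, an energy here is an electronic energy at B3LYP-D3(BJ)/def2-SVP in the gas phase and a barrier is counted from the separated molecules. The calculation finds a barrier that comes to 4.1 kcal/mol in electronic energy above the separated molecules at B3LYP-D3(BJ)/def2-SVP in the gas phase. Across the whole step it has a -40.8 kcal/mol reaction energy in electronic energy between the separate, relaxed molecules of the two sides at B3LYP-D3(BJ)/def2-SVP in the gas phase.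

What becomes of these numbers on the same structures at another level? Next comes M06-2X/6-31G(d). This single point yields a barrier that comes to 3.0 kcal/mol in electronic energy above the separated molecules at M06-2X/6-31G(d)//B3LYP-D3(BJ)/def2-SVP in the gas phase. For the whole step it has a -44.9 kcal/mol reaction energy in electronic energy between the separate, relaxed molecules of the two sides at M06-2X/6-31G(d)//B3LYP-D3(BJ)/def2-SVP in the gas phase. From B3LYP-D3(BJ)/def2-SVP to M06-2X/6-31G(d)//B3LYP-D3(BJ)/def2-SVP the barrier, counted from the separated molecules, falls by 1.1 kcal/mol; both barriers are in electronic energy in the gas phase.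

The basis set changes for the next single point, M06-2X/6-311+G(d,p). There the step shows a barrier that comes to 7.4 kcal/mol in electronic energy above the separated molecules at M06-2X/6-311+G(d,p)//B3LYP-D3(BJ)/def2-SVP in the gas phase. The two sides stand at a -40.7 kcal/mol reaction energy in electronic energy between the separate, relaxed molecules of the two sides at M06-2X/6-311+G(d,p)//B3LYP-D3(BJ)/def2-SVP in the gas phase. From B3LYP-D3(BJ)/def2-SVP to M06-2X/6-311+G(d,p)//B3LYP-D3(BJ)/def2-SVP the barrier, counted from the separated molecules, rises by 3.3 kcal/mol; both barriers are in electronic energy in the gas phase.

The remaining single point is ωB97X-D/6-311+G(d,p). It yields a barrier that comes to 12.8 kcal/mol in electronic energy above the separated molecules at ωB97X-D/6-311+G(d,p)//B3LYP-D3(BJ)/def2-SVP in the gas phase. For the whole step it has a -36.2 kcal/mol reaction energy in electronic energy between the separate, relaxed molecules of the two sides at ωB97X-D/6-311+G(d,p)//B3LYP-D3(BJ)/def2-SVP in the gas phase. From B3LYP-D3(BJ)/def2-SVP to ωB97X-D/6-311+G(d,p)//B3LYP-D3(BJ)/def2-SVP the barrier, counted from the separated molecules, rises by 8.7 kcal/mol; both barriers are in electronic energy in the gas phase.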